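`C[C:7]([OH:4])=[C:8](C)C.O=[C:1]=[NH:2]`

Two bonds have to be made, C8-C1 and N2-H4, and O4-H4 has to be broken. The partners are `C[C:7]([OH:4])=[C:8](C)C` and `O=[C:1]=[NH:2]`, and the product is `C[C:7](=[O:4])[C:8](C)(C)[C:1](=O)[NH2:2]`.

Where do these atoms sit? In the enol, C7 carries the hydroxyl group with O4 and H4, and C7 is doubly bonded to C8, which bears two methyl groups. In the other molecule, C1 stands between its oxygen and N2.

What else has to change in the drawn structures? C8-C7 drops to a single bond. C7-O4 rises to a double bond, so a ketone takes the place of the enol. C1-N2 drops to a single bond, and the product has a primary amide group on C8.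

How are the reacting atoms arranged at the saddle point? C8, C1, N2, H4, O4 and C7 form a ring of six atoms there, so the carbon-carbon bond and the transfer of the hydrogen belong to the same step.

How high is the barrier, and from where is it counted? Here a convention is needed: energies are given in electronic energy at B3LYP-D3(BJ)/def2-SVP in the gas phase, unless something else is named, and a barrier is counted from the separated molecules. The saddle point and the minima on both sides were optimised at that level; every other level is a single point on those geometries. The geometry's own level yields a 6.3 kcal/mol barrier in electronic energy above the separated molecules at B3LYP-D3(BJ)/def2-SVP in the gas phase.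

What remains when the dispersion term is left out? The calculation then finds a 13.0 kcal/mol barrier in electronic energy above the separated molecules at B3LYP/def2-SVP//B3LYP-D3(BJ)/def2-SVP in the gas phase. On the part of that term, at B3LYP-D3(BJ)/def2-SVP, in electronic energy, the D3(BJ) dispersion term lowers the barrier, counted from the separated molecules, by 6.8 kcal/mol.

What does the next level say? It gives a 13.3 kcal/mol barrier in electronic energy above the separated molecules at M06-2X/def2-TZVP//B3LYP-D3(BJ)/def2-SVP in the gas phase. Against the geometry's own level, going from B3LYP-D3(BJ)/def2-SVP to M06-2X/def2-TZVP//B3LYP-D3(BJ)/def2-SVP, in electronic energy in the gas phase, raises the barrier, counted from the separated molecules, by 7.0 kcal/mol.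

And the remaining level? Its single points give a 13.3 kcal/mol barrier in electronic energy above the separated molecules at ωB97M-V/def2-TZVP//B3LYP-D3(BJ)/def2-SVP in the gas phase. For this one, going from B3LYP-D3(BJ)/def2-SVP to ωB97M-V/def2-TZVP//B3LYP-D3(BJ)/def2-SVP, in electronic energy in the gas phase, raises the barrier, counted from the separated molecules, by 7.1 kcal/mol.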